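`C[C@@:1]1(C(F)F)[CH:2]=[CH:7][O:6]1>>C/[C:1](C(F)F)=[CH:2]/[CH:7]=[O:6]`

`C[C@:1]1(c2ccc(Br)cc2)[CH:2]=[CH:7][O:6]1>>C/[C:1](c1ccc(Br)cc1)=[CH:2]/[CH:7]=[O:6]`

Read from left to right, both reactions drawn here are of one class: each is a four-electron ring opening of a 2H-oxete.

The difluoromethyl member and the 4-bromophenyl member share one core: a four-membered ring of three carbons and one oxygen, with a carbon-carbon double bond in the ring. Going round it, C1 is joined to C2, C2 is double-bonded to C7, C7 is joined to O6, and O6 is joined back to C1. C1 carries a methyl group in both molecules.

The same bond changes appear in both drawings. O6-C1 breaks, and no bond forms between atoms that were apart. C7-C2 drops to a single bond, while C2-C1 and O6-C7 each rise to a double bond. The ring is gone, and an open chain runs from O6 through C7 and C2 to C1. Each product is an unsaturated aldehyde: C7 is the aldehyde carbon, and C1 is the alkene carbon that carries the methyl group.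

The one thing that changes between the members is the remaining group on C1: difluoromethyl in one, 4-bromophenyl in the other. That group sits directly on a reacting atom, the ring carbon where the bond breaks. The 4-bromophenyl group is attached through a benzene ring carbon, with the bromine on the opposite side of that benzene ring.

The zero of both barriers is the reactant at its lowest located minimum; the kind of energy and the medium stay the same throughout: electronic energy, in the gas phase; which barrier is the lower is said only for gaps over 1.0 kcal/mol; one set of geometries, from B3LYP-D3(BJ)/def2-SVP, serves both levels.

At B3LYP-D3(BJ)/def2-SVP one finds a barrier of 24.8 kcal/mol for the difluoromethyl member and of 21.4 kcal/mol for the 4-bromophenyl member; the 4-bromophenyl member's is the lower by 3.4 kcal/mol.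

The barriers at ωB97M-V/def2-TZVP are 27.7 kcal/mol for the difluoromethyl member and 26.2 kcal/mol for the 4-bromophenyl member; the gap is 1.5 kcal/mol, and the lower barrier is the 4-bromophenyl member's.

Set against B3LYP-D3(BJ)/def2-SVP, ωB97M-V/def2-TZVP moves the difluoromethyl member's barrier by +2.9 kcal/mol and the 4-bromophenyl member's by +4.8 kcal/mol; the gap, the 4-bromophenyl member's barrier less the difluoromethyl member's, goes from -3.4 kcal/mol to -1.5 kcal/mol: a move of 1.9 kcal/mol.

Taking the counted pairs of the class together, 368 pairs of 264 reactions, by size, the median move is 3.5 kcal/mol for a barrier and 0.3 kcal/mol for a gap, and eight gaps of ten move by 1.5 kcal/mol or less; among the 296 pairs with a called gap at B3LYP-D3(BJ)/def2-SVP the order is the same at ωB97M-V/def2-TZVP for 279, the other way round for none and too close to call for 17; this pair is one of those counted.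

Should a further pair of this class come up, the gap at B3LYP-D3(BJ)/def2-SVP carries over to ωB97M-V/def2-TZVP as it is, within 1.5 kcal/mol in eight cases of ten; a barrier by itself moves by 3.5 kcal/mol in the median, at least twice as far as a gap (0.3 kcal/mol); none of these numbers says how accurate either level is.

This pair's gap moves by 1.9 kcal/mol, beyond the allowance of 1.5 kcal/mol; and the order stands: the lower barrier is the 4-bromophenyl member's at B3LYP-D3(BJ)/def2-SVP and at ωB97M-V/def2-TZVP.

How often such an estimate holds was counted on some computed cases of the class; for further cases it may hold less often.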